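`CC(C)(C)[C:6]([C:9]1=[C:1]([CH3:3])CCC1)=[O:5]`

How does a hydrogen get from the methyl group of this ketone onto the carbonyl oxygen, and what does the trip cost?

Start with what the drawing gives you. C6 is the carbonyl carbon: it is double-bonded to O5, and it carries a tert-butyl group. Its third neighbour is C9, an alkene carbon of the ring. C9 is double-bonded to C1, and C1 carries the methyl carbon C3, which holds H3. The ring in the reactant has five members. Here is the reaction as drawn: `CC(C)(C)[C:6]([C:9]1=[C:1]([CH3:3])CCC1)=[O:5]>>CC(C)(C)/[C:6](=[C:9]1\CCC[C:1]1=[CH2:3])[OH:5]`. H3-C3 breaks, and H3-O5 forms. On the right, C3 is a methylene end on the ring, and O5 bears the former H3. As drawn, from left to right, this step is a [1,5] sigmatropic shift of hydrogen from a methyl group, cis to the carbonyl group, to the oxygen of an enone or enal, giving a dienol.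

From these structures alone, what should happen? The forecaster reasoned that H3 would pass from C3 to O5 through a single cyclic transition state, in one stage. It judged that the step would be uphill, since the dienol would give up the strong carbonyl pi bond for a weaker carbon-carbon pi bond. The forecaster argued that an uphill shift with no catalyst and no charge should need a climb like those of hydrogen shifts in open dienes. The forecaster concluded that the transition state should resemble the dienol and lie late. It thought that H3-C3 would change before H3-O5 along the path.

Now let us walk along the path itself. Energies are given in electronic energy at B3LYP-D3(BJ)/def2-SVP in the gas phase and a barrier is counted from the minimum at the reactant end of the path, unless something else is named. The bond orders are of Wiberg's kind, in the IAO basis.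

Where does the transition state lie? The transition state lies at 45% of the stretch of the path in which the bonds change. Look next at H3-O5 and H3-C3. Once 45% of the stretch of the path in which the bonds change lies behind, the electronic energy at B3LYP-D3(BJ)/def2-SVP in the gas phase has come to 29.0 kcal/mol above the minimum at the reactant end of the path; H3-O5 measures 1.23 Å (bond order 0.43), H3-C3 measures 1.40 Å (0.42). The blind forecast that the transition state would be late does not hold: the two forming and breaking bonds have made 55% of their change in bond order at the transition state, on average: by that measure (under 40% early, over 60% late) it is central; where it lies on the way, in per cent of the stretch, is another measure.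

Do the two bonds change together or one after the other? At the transition state, H3-C3 and H3-O5 are about equally far along. H3-C3 has made half of its change by 42% of the stretch of the path in which the bonds change, and H3-O5 has made half of its change by 44% of that stretch. On the sequence, the blind forecast that H3-C3 would change before H3-O5 along the path stays open: the calculation does not settle it. The forecast that the path would run in one stage holds: along the path the bonds change in one stage.

How high is the saddle? The calculation gives a barrier that comes to 32.6 kcal/mol above the minimum at the reactant end of the path, in electronic energy at ωB97M-V/def2-TZVP//B3LYP-D3(BJ)/def2-SVP in the gas phase. Beside it stands a barrier that comes to 29.0 kcal/mol above the minimum at the reactant end of the path, in electronic energy at B3LYP-D3(BJ)/def2-SVP in the gas phase. The blind forecast of 36.0 kcal/mol for the barrier in electronic energy above the minimum at the reactant end of the path at B3LYP-D3(BJ)/def2-SVP in the gas phase proved 7.0 kcal/mol too high.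

Follow H3-C3 and H3-O5 onward, with H3 on its way to O5. Once 95% of the stretch of the path in which the bonds change lies behind, the electronic energy at B3LYP-D3(BJ)/def2-SVP in the gas phase has come to 18.3 kcal/mol above the minimum at the reactant end of the path; H3-O5 measures 0.98 Å (bond order 0.76), H3-C3 measures 1.84 Å (0.08). The point at 95% of that stretch is not the path's end: its energy stands 4.1 kcal/mol above the minimum at the product end of the path. The step comes with a reaction energy of 14.2 kcal/mol between the minima at the two ends of the path, in electronic energy at B3LYP-D3(BJ)/def2-SVP in the gas phase.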